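I read the step as drawn: `C[N+:10](=[CH2:8])[CH-:3]/[CH:5]=[C:1](/c1ccc([N+](=O)[O-])cc1)[CH3:6]>>C[N:10]([CH3:8])/[CH:3]=[CH:5]\[C:1](c1ccc([N+](=O)[O-])cc1)=[CH2:6]`. N10 carries a methyl group and bears the plus sign. N10 is doubly bonded to C8, a methylene carbon. N10 is also bonded to C3, which bears the minus sign and one hydrogen. C3 is joined to C5, and C5 is doubly bonded to C1. C1 carries a phenyl ring with a nitro group at the para position. C1 also carries C6, a methyl carbon, and H6 is one of its three hydrogens.

As drawn, from left to right, this step is a [1,6] shift of hydrogen from a methyl group, cis to the dipole on the far carbon of the vinyl group, to the methylene end of a vinyl azomethine ylide, giving an N-methyl-1-aminodiene.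

Now I check that against the atoms. Six atoms make up the chain from C6 to C8: C6, C1, C5, C3, N10, C8. H6 moves from one end of that chain to the other. H6-C8 forms. H6-C6 breaks. C8 becomes a second methyl group on N10. C6 becomes a methylene carbon. C6-C1 rises to a double bond. C1-C5 drops to a single bond. C5-C3 rises to a double bond. N10-C8 drops to a single bond. In the product neither N10 nor C3 bears a sign. I count hydrogens as a check: C6 goes from three to two, C8 from two to three. C3 and C5 each keep one hydrogen. The ring and its nitro group stand on C1 on both sides of the arrow. That settles the drawing.

Still open are the height of the climb and the place of the transition state. I fix my terms. Unless something else is named, barriers are counted from the minimum at the reactant end of the path and given in electronic energy, in the gas phase, at B3LYP-D3(BJ)/def2-SVP. The charges are IAO charges and the bond orders are of Wiberg's kind, in the IAO basis.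

I watch H6 between C6 and C8. Once 3% of the stretch of the path in which the bonds change lies behind, the electronic energy at B3LYP-D3(BJ)/def2-SVP in the gas phase has come to 1.1 kcal/mol above the minimum at the reactant end of the path; H6-C8 measures 1.89 Å (bond order 0.11), H6-C6 measures 1.13 Å (0.83).

How high is the climb? The climb comes out as a barrier of 3.7 kcal/mol in electronic energy above the minimum at the reactant end of the path at B3LYP-D3(BJ)/def2-SVP in the gas phase. Beside it stands a barrier of 5.2 kcal/mol in electronic energy above the minimum at the reactant end of the path at ωB97M-V/def2-TZVP//B3LYP-D3(BJ)/def2-SVP in the gas phase.

Where does the transition state lie? 41% of the stretch of the path in which the bonds change lies before the transition state. How far have H6-C8 and H6-C6 changed there? At the transition state the two forming and breaking bonds stand, on average, at 36% of their change in bond order; under 40% counts as early and over 60% as late, so it is early; the per cent of the stretch measures something else, the place on the way. Along the path the bonds change in one stage.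

I return to H6, C6 and C8. Once 94% of the stretch of the path in which the bonds change lies behind, the electronic energy at B3LYP-D3(BJ)/def2-SVP in the gas phase has come to 13.3 kcal/mol below the minimum at the reactant end of the path; H6-C8 measures 1.11 Å (bond order 0.88), H6-C6 measures 1.93 Å (0.06). From the point at 94% of that stretch the energy has 5.5 kcal/mol yet to fall to the minimum at the product end of the path. The step as a whole has a reaction energy of -18.8 kcal/mol in electronic energy between the minima at the two ends of the path at B3LYP-D3(BJ)/def2-SVP in the gas phase.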